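One step lies in front of me: `OC1/C(=C2/C=C(C=C(OC)C2=O)[C:1]([O:9][CH2:8][CH:4]=[CH2:3])=[CH2:2])C(=O)C(OC)=C(c2cc(cc(OC)c2O)C(=O)C)C=1C(C)=O>>C1(=O)/C(C(=C(C(c2c(O)c(OC)cc(C(=O)C)c2)=C1OC)C(C)=O)O)=C1\C=C([C:1]([CH2:2][CH2:3][CH:4]=[CH2:8])=[O:9])C=C(C1=O)OC`. The forecaster thought of one cyclic reorganisation of the chain that runs from C2 through O9 to C3. In kind, the step is a Claisen shift of an allyl enol ether.

I read the drawing myself before anything else. In the reactant O9 links C1 to C8. C8 carries the vinyl unit of C4 and C3. C1 carries the methylene end C2. The ring on C1 has a methoxy group, a ketone and an exocyclic double bond to a second ring. In the product C3-C2 forms and C8-O9 breaks. O9-C1 rises to a double bond, and so does C4-C8. C1-C2 drops to a single bond, and so does C3-C4. That much is plain from the drawing.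

Next comes the forecaster's case for the barrier. The forecaster reasoned that the ring on C1 was strongly electron-poor. The forecaster argued that an acceptor on that carbon should speed the step. It thought charge should flow from the allyl part toward the enol part. It expected the new carbonyl at C1 to conjugate with the acceptor ring. It judged that the vinyl group might twist out of the ring plane. It reasoned that some conjugation of the reactant would be lost. The forecaster concluded that the net effect should be a moderate lowering from the unsubstituted parent.

Then its case for the geometry. The forecaster pictured a dissociative transition state with bond breaking ahead of bond making. It reasoned that the acceptor would stabilise the departing enolate-like fragment. It expected C8-O9 to stretch slightly more than in the parent. The forecaster expected a product ketone much more stable than the enol ether. It thought C3-C2 should stay long because an early and loose transition state should accompany the lower barrier.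

I turn to the calculation now. The geometries and energies were obtained with a neural network potential, OrbMol v2. I fix my terms: barriers count from the starting minimum, as gas-phase electronic energy, if nothing else is said. The step faces a barrier of 27.6 kcal/mol. The blind forecast of 25.0 kcal/mol for the barrier lies 2.6 kcal/mol under the calculated value. The overall step comes with a -19.2 kcal/mol reaction energy between the path's two minima. The path was traced from one starting conformer.

Now the bond being cut. The computed structure has C8-O9 at 1.44 Å at the path's start. Next comes C8-O9 at 1.85 Å at the saddle point. The forecast of 1.98 Å for C8-O9 is 0.13 Å longer than the calculated value.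

I want the bond orders too. GFN2-xTB gave the Wiberg bond orders. Around O9 I read a bond order of 0.49 for C8-O9 at the transition state and a bond order of 1.34 for O9-C1. Around C4 I find a bond order of 1.35 for C4-C8 and a bond order of 1.51 for C3-C4. Around C2 the computed values are a bond order of 1.41 for C1-C2 and a bond order of 0.40 for C3-C2.

Only the new bond remains. The calculation gives C3-C2 of length 1.54 Å at the path's end. Beside that stands C3-C2 at 2.14 Å in the transition state. The guess of 2.32 Å for C3-C2 is 0.18 Å longer than the calculated value. The potential mimics ωB97M-V with def2-TZVPD. To agree with DFT on like steps, the energy of the saddle point was lowered by three tenths of a kcal/mol.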